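`C[C:4](C)=[N+:6]=[N-:8].C[C:5](C)=[CH2:1]>>C[C:4]1(C)[N:6]=[N:8][CH2:1][C:5]1(C)C`

`C[C:4](C)=[N+:6]=[N-:8].C[C:5](C=O)=[CH2:1]>>C[C:4]1(C)[N:6]=[N:8][CH2:1][C@@:5]1(C)C=O`

As drawn, from left to right, either reaction is a 1,3-dipolar cycloaddition of a diazo compound to an alkene.

Both reactions start from the same diazo compound. Its carbon, C4, carries two methyl groups and is double-bonded to N6, which is double-bonded in turn to the end nitrogen, N8. N6 bears the plus charge and N8 the minus charge. The alkene in each case has a methylene end, C1, double-bonded to C5. Two bonds form in both reactions: C4-C5 and N8-C1. As drawn, C4-N6 drops to a single bond and C5-C1 drops to a single bond. No atom leaves either molecule. The one change between the two reactions is on C5, an atom that gains a bond, so the changed group stands directly on a reacting atom. C5 holds a methyl group in both alkenes. Its second group is another methyl in the methyl member and a formyl group, a carbon double-bonded to oxygen and bearing a hydrogen, in the formyl member. Each product is a ring of five atoms, running C4, N6, N8, C1, C5, with N6-N8 drawn as a double bond. C4 keeps its two methyl groups and C1 is a ring methylene. In the methyl member's product, C5 carries two methyl groups. In the formyl member's product, C5 carries a methyl and a formyl group, has four different groups around it, and is drawn as one mirror-image form.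

For either member a barrier is the height above the separated molecules; each structure is the one optimised at B3LYP-D3(BJ)/def2-SVP, whatever the level of its energy; no lower barrier is named where the two lie within 1.0 kcal/mol; all barriers here are electronic energies in the gas phase.

At B3LYP-D3(BJ)/def2-SVP, the methyl member has a barrier of 14.4 kcal/mol and the formyl member one of 6.3 kcal/mol; between the two lies a gap of 8.1 kcal/mol, the formyl member being the lower.

For the methyl member the barrier at B3LYP-D3(BJ)/def2-TZVP is 17.2 kcal/mol, for the formyl member it is 9.2 kcal/mol; between the two lies a gap of 8.0 kcal/mol, the formyl member being the lower.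

Between B3LYP-D3(BJ)/def2-SVP and B3LYP-D3(BJ)/def2-TZVP the two barriers move by +2.8 kcal/mol (the methyl member) and +2.9 kcal/mol (the formyl member); the gap between the two, counted as the formyl member's barrier less the methyl member's, changes from -8.1 kcal/mol to -8.0 kcal/mol, by 0.1 kcal/mol.

Across 124 counted pairs of 143 reactions in this class, the sizes of the moves have these medians: 2.4 kcal/mol for a barrier, 0.3 kcal/mol for a gap; for eight of ten gaps the move is 0.6 kcal/mol or less; the order that is called at B3LYP-D3(BJ)/def2-SVP, in 103 pairs, stands at B3LYP-D3(BJ)/def2-TZVP in 100, is turned round in none and is too close to call in 3; the count takes in this pair too.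

When a further pair of the class is taken up, the estimate of the gap at B3LYP-D3(BJ)/def2-TZVP is the gap at B3LYP-D3(BJ)/def2-SVP, to within 0.6 kcal/mol in eight cases of ten; against a gap's 0.3 kcal/mol, a barrier's own median move is 2.4 kcal/mol: twice as much or more; the 0.6 kcal/mol comes from the spread of the gaps' moves and says nothing of the error of either level.

This pair's gap moves by 0.1 kcal/mol, within the allowance of 0.6 kcal/mol; the order of the two holds, with the formyl member the lower at B3LYP-D3(BJ)/def2-SVP as at B3LYP-D3(BJ)/def2-TZVP.

How often such an estimate holds was counted on some computed cases of the class; for further cases it may hold less often.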